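The bonds to make and break all sit in this labelled reaction: `O=C(c1ccc[c:9](-[c:7]2[n:8][o:4][c:5](=O)[o:6]2)c1)C(F)(F)F>>O=C(c1ccc[c:9]([N:8]=[C:7]=[O:6])c1)C(F)(F)F.O=[C:5]=[O:4]`. The step drawn here, read from left to right, is a loss of carbon dioxide from a dioxazolone to an isocyanate (the Lossen type).

Bond list, for later me. C9-N8 forms. C9-C7 breaks, N8-O4 breaks and C5-O6 breaks. That makes one bond formed and three broken. Two further bonds change in the drawing: C7-O6 rises to a double bond, and O4-C5 rises to a double bond.

Now the molecules. The reactant is a benzene ring with two substituents meta to each other: a trifluoroacetyl group and a dioxazolone ring, joined to the benzene through a ring carbon. The dioxazolone is a five-membered ring of two carbons, two oxygens and one nitrogen.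

Walking round it by label: C7 carries the aryl carbon C9, is doubly bonded to N8 and singly bonded to O6. N8 is singly bonded to O4, and O4 is singly bonded to C5. C5 carries a carbonyl oxygen that has no label, and it is singly bonded to O6, which brings the walk back to C7.

What stands on the reacting atoms, as drawn: C7, N8, O4, C5 and O6 carry no hydrogen. C9 is a benzene carbon, and both of its ring neighbours bear hydrogen. The trifluoroacetyl group is bonded to the ring carbon two positions away from C9, with one hydrogen-bearing ring carbon between them. Its ketone carbon is bonded to the benzene ring on one side and to the trifluoromethyl group on the other.

Products. One is the aryl isocyanate: C9 now bears N8, N8 is doubly bonded to C7, and C7 is doubly bonded to O6. The trifluoroacetyl group is still on the benzene ring, in the same meta position. The other product is carbon dioxide, made up of C5, O4 and the unlabelled carbonyl oxygen. So the old ring splits into two parts: C7, N8 and O6 stay with the aryl part, while C5 and O4 depart with the unlabelled oxygen. C9 changes its partner outside the benzene ring from C7 to N8.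

The four bonds to watch along the path are C9-N8, C9-C7, N8-O4 and C5-O6.

How far a bond has come means the share that it has made of its change in Wiberg bond order between the path's two ends; energies are electronic, at B3LYP-D3(BJ)/def2-SVP, in the gas phase, counted from the minimum at the reactant end of the path. The barrier comes to 42.1 kcal/mol, the reaction energy to -47.3 kcal/mol. At the saddle point C9-N8 measures 2.16 Å (bond order 0.15), C9-C7 measures 1.53 Å (bond order 0.85), N8-O4 measures 1.91 Å (bond order 0.36) and C5-O6 measures 2.20 Å (bond order 0.16). 45%: so far, on the mean, the four forming and breaking bonds have come at the saddle point; over 65 steps of the class, computed alike, the median is 45%, and the middle eight tenths run from 44% to 46%: this step lies at that median. Halved at the median of their reaction energies, -46.0 kcal/mol, these steps show a median of 45% at the saddle points of the more downhill half and of 46% in the other half: within a point of each other: in this class the two halves do not part; this step is of the more downhill half. Three classes, computed alike and ordered by their median reaction energies, each with that median and, behind it, the median of how far the bonds have come at its saddle points: this step's class, 65 steps: -46.0 kcal/mol, 45%; a hetero-Diels-Alder reaction of a diene with a heterodienophile, 614 steps: -15.4 kcal/mol, 43%; a loss of dihydrogen from a five-membered ring (a 1,4-elimination across the ring), 128 steps: +10.1 kcal/mol, 47%. Within one point of the median of this step's class: there lie eight of ten or more of its steps, and so much a next step of the class has to allow for.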